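`c1[cH:4]c(-[c:3]2cc([s:8][c:7]2-[c:1]2[n:2]nc(S)[n:6]2[NH2:5])NC(CCl)=O)ccc1`

Start with the neighbours of the bond C1-C7, which joins a thiophene ring to a triazole ring: `c1[cH:4]c(-[c:3]2cc([s:8][c:7]2-[c:1]2[n:2]nc(S)[n:6]2[NH2:5])NC(CCl)=O)ccc1`. Around C1-C7, N2 is bare, N6 bears an amino group, S8 is bare and C3 bears an aryl ring. Now look at those neighbours one by one. The aryl ring on C3 is a phenyl, and H4 sits on the phenyl carbon adjacent to the point of attachment. The amino group on N6 holds H5. Farther out, the triazole carries a thiol on the carbon bonded to N6, and the thiophene carries a chloroacetyl amide on the carbon bonded to S8.

What moves here? The motion is a rotation about the bond between two aromatic rings, through the plane. Which neighbours meet on the way? Going through the plane brings N6 past S8 and N2 past C3. The drawing leaves you with open questions: how do the rings stand at each stage, which atoms meet, and what does the passage cost in energy? The energies and geometries rest on OrbMol v2, which is a neural network potential. Keep the drawing beside you as you follow the answers.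

How do the rings stand? At the outset the angle between the two ring planes is about 55°, at the top 5°, at the finish about 60°. The dihedral angle N6-C1-C7-C3 measures 173° at the top. Does the frame around the turning bond take part? C1-C7 keeps the value 1.46 Å from start to end. The angle C1-C7-C3 keeps the value 128° from start to end. Which atoms meet in the passage? On the edge where N6 faces S8, the closest contact at the top is H5···S8 at 2.75 Å. Where N2 passes C3, N2···H4 closes to 2.78 Å at the top. Both contacts involve the named hydrogens you located on the amino group and on the phenyl ring.

The potential imitates ωB97M-V in def2-TZVPD. Keep that in mind as you turn to the energies. Barriers start from the starting minimum, in gas-phase electronic energy, unless noted. What does the passage cost? The path from the outset to the top carries a 6.4 kcal/mol barrier in electronic energy. The path began from one initial conformer. Where does the turn end? Counted from the start, the final form is 4.2 kcal/mol higher in electronic energy. From the finish, the top lies behind a barrier of 2.2 kcal/mol in electronic energy for the way back. Adding the thermal terms gives 6.7 kcal/mol as the free energy of activation at 298 K (low modes after Grimme). The free energy of the step at 298 K comes to 3.6 kcal/mol.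

Your walk followed the passage named at the beginning. A second flat form, N6 beside C3, was left out.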